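Student: how high is the barrier when `OC[C@H:2]1[CH2:1][CH2:8][CH2:6][O:4]1` falls apart into `C=O` and `C=CCCO`, and what does the saddle point look like?

The forecaster's first thought was that this should be a ring fragmentation tied to a hydrogen shift between two neighbouring carbons. The forecaster judged that such a shift would have poor overlap. It reasoned that the hydroxymethyl group on C2 would give only weak help. The forecaster argued that losing a strong carbon-oxygen bond and a carbon-carbon bond during such a hydrogen shift should be costly, so it expected a high barrier. For C2-O4 the forecaster expected a strongly stretched bond at the saddle point, because the oxygen should already be turning toward the carbonyl group. The migrating hydrogen was expected to sit roughly in the middle between its two carbons, with C1-H1 stretched to suit. The forecaster concluded from these two points that the transition state would be central.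

Now read the structures yourself before any number comes in. The labelled reaction is `OC[C@@H:2]1[O:4][CH2:6][CH2:8][CH2:1]1>>[O:4]=[CH2:6].OC[CH2:2][CH:1]=[CH2:8]`. The reactant is a five-membered cyclic ether that carries a hydroxymethyl group on C2. In that molecule C2 is bonded to O4 and to C1, O4 to C6, C6 to C8, and C8 to C1. H1 sits on C1 in the reactant and on C2 in the product. C2-H1 forms, and three bonds break, namely C1-H1, C8-C6 and C2-O4. On the product side C1-C8 rises to a double bond and C6-O4 rises to a double bond. At the transition state the reacting atoms form a ring of six atoms.

Bond orders (Wiberg, IAO basis) and IAO charges are ours, at B3LYP-D3(BJ)/def2-SVP on the geometries of the data set of Grambow, Pattanaik and Green, as is any energy named at that level. The saddle point and the energies at ωB97X-D3/def2-TZVP are that set's own: enthalpies in the gas phase, each side as the set optimised it, the molecules of a side together as one complex. The set checked that the motion of the imaginary mode fits the bonds that change, and it reports no path followed down from the saddle point.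

Take the hydrogen as our opening question. The optimised reactant has a C1-H1 distance of 1.09 Å in the reactant. The saddle point shows a C1-H1 distance of 1.37 Å at the transition state, beside a C2-H1 distance of 1.30 Å. On the stretched bond to hydrogen, the forecast of 1.30 Å for C1-H1 came out 0.07 Å too short, which counts as a hit. The bond orders there are a C1-H1 bond order of 0.41 and a C2-H1 bond order of 0.48.

Next comes the ether bond at C2. In the reactant the calculation has a C2-O4 distance of 1.43 Å in the reactant. The same pair of atoms shows a C2-O4 distance of 2.35 Å at the transition state. The forecast of 2.15 Å for C2-O4 came out 0.20 Å too short. The oxygen's charge can be set side by side in the two pictures: -0.42 e on O4 in the reactant, and -0.60 e on O4 at the transition state.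

The carbon-carbon bond remains. It has a C8-C6 distance of 1.52 Å in the reactant and a C8-C6 distance of 1.73 Å at the transition state. In bond order, the bond order of C8-C6 at the transition state, 0.69, is larger than that of C2-O4, 0.20. The two bonds that become double stand at a C1-C8 bond order of 1.21 at the transition state and a C6-O4 bond order of 1.30.

How far has each bond come at the saddle point? For the two ring bonds, C2-O4 has made 79% of its change in bond order, and C8-C6 has made 31% of its change in bond order. For the hydrogen, C1-H1 has made 57% of its change in bond order, and C2-H1 has made 52% of its change in bond order. Over the whole set, on average the four forming and breaking bonds stand at 55% of their change in bond order. The calculation also assigns a synchronicity of 0.84 at the transition state. As to where that places the saddle point between the two sides, the blind forecast that the transition state would be central holds: this is a central transition state.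

Finally the energies you asked about. Between the two sides the data set has a reaction energy that comes to 25.7 kcal/mol. The way back has a reverse barrier of 58.7 kcal/mol above the products' complex. In the forward direction the saddle point stands at a barrier of 84.4 kcal/mol above the reactant. Regarding that height, the blind forecast of 82.0 kcal/mol for the barrier came out 2.4 kcal/mol too low.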